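For the step `O=C1CC[N+:3](=[CH2:4])[N-:5]1.C1CC1[CH:2]=[CH2:8]>>O=C1CC[N:3]2[CH2:4][C@H:2](C3CC3)[CH2:8][N:5]12`, what stands on each side, and which bonds between the labelled atoms are new and which are gone?

As drawn, from left to right, this step is a 1,3-dipolar cycloaddition of an azomethine imine to an alkene.

In the dipole, C4 is a methylene carbon double-bonded to N3, and N3 carries the formal positive charge. N5 carries the formal negative charge and is bonded to N3 and to the carbonyl carbon of an amide group. N3 also bears a methylene carbon of the ring. That ring has five members: two nitrogens, two methylene carbons and the carbonyl carbon. In the alkene, C2 bears the cyclopropyl group and one hydrogen, and C8 is the methylene end.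

The product side holds one neutral molecule, `O=C1CC[N:3]2[CH2:4][C@H:2](C3CC3)[CH2:8][N:5]12`, with two five-membered rings fused along the nitrogen-nitrogen bond. Two bonds form: C4-C2 joins the methylene carbon of the dipole to the carbon bearing the cyclopropyl group, and N5-C8 joins the negatively charged nitrogen to the methylene end of the alkene. C4-N3 drops to a single bond, and C2-C8 drops to a single bond. The formal charges on N3 and N5 are gone. C2 is now a stereocentre, drawn with one configuration.

Both levels are run on one set of geometries, from B3LYP-D3(BJ)/def2-SVP; electronic energies in the gas phase are used throughout; reaction energies are differences between the separate, relaxed molecules of the two sides.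

From B3LYP-D3(BJ)/def2-SVP to ωB97M-V/def2-TZVP this step's reaction energy goes from -41.8 kcal/mol to -44.5 kcal/mol; that is a shift of -2.7 kcal/mol.

In this class, with 238 steps counted, shifts run from -2.9 kcal/mol to -0.7 kcal/mol in eight cases of ten, with a median of -1.9 kcal/mol; this step is among those counted and lies inside that span.

With a further step of this class in hand, the class's rule gives that step's reaction energy at ωB97M-V/def2-TZVP as the one at B3LYP-D3(BJ)/def2-SVP less 1.9 kcal/mol, give or take 1.2 kcal/mol, that span's farthest reach from its median; the margin is on the shift between the two levels alone, not on how accurate either level is.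

Applied to this step, the rule turns -41.8 kcal/mol into -43.7 kcal/mol (less 1.9 kcal/mol); the calculation at ωB97M-V/def2-TZVP has -44.5 kcal/mol; the two values lie 0.8 kcal/mol apart, inside the margin.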